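`Br[C:8]#[N+:5][O-:7].C[C:1]1=[CH:9]CCC1=O>>C[C@@:1]12C(=O)CC[C@@H:9]1[C:8](Br)=[N:5][O:7]2`

`Br[C:8]#[N+:5][O-:7].COC(=O)[C:1]1=[CH:9]CCC1=O>>COC(=O)[C@@:1]12C(=O)CC[C@@H:9]1[C:8](Br)=[N:5][O:7]2`

Read from left to right, both reactions drawn here are of one class: each is a 1,3-dipolar cycloaddition of a nitrile oxide to an alkene.

Same in both, the methyl member and the methoxycarbonyl member: one partner is a nitrile oxide with bromine on C8, its chain running C8, N5, O7, with a formal plus charge on N5 and a formal minus charge on O7. The other partner is a cyclopentenone, a ring of five carbons whose double bond is C9-C1, with the ketone carbon bonded directly to C1. C9 carries one hydrogen, and two methylene carbons link it round to the ketone carbon. Two bonds form: C8-C9 and O7-C1. Nothing is drawn as breaking outright. C9-C1 drops to a single bond, and C8-N5, triple in the drawing, stands double in the product.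

The one change is the group on C1: the methyl member has a methyl group there, and the methoxycarbonyl member has a methoxycarbonyl group, an ester attached through its carbonyl carbon. So the varied group sits directly on an atom that gains a bond. Each product is a fused bicycle: a new five-membered ring of C1, C9, C8, N5 and O7 shares C9-C1 with the carbocycle. Bromine stays on C8, the ketone is untouched, and C1 ends up bonded to O7, C9, the ketone carbon and the varied group.

One set of geometries, from B3LYP-D3(BJ)/def2-SVP, serves both levels; which barrier is the lower is said only for gaps over 1.0 kcal/mol; both members' barriers are counted from the separated molecules; all barriers here are electronic energies in the gas phase.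

The barriers at B3LYP-D3(BJ)/def2-SVP are 5.3 kcal/mol for the methyl member and 3.3 kcal/mol for the methoxycarbonyl member: the two lie 2.0 kcal/mol apart, and the methoxycarbonyl member has the lower barrier.

The methyl member comes to a barrier of 10.9 kcal/mol at ωB97M-V/def2-TZVP, the methoxycarbonyl member to one of 9.0 kcal/mol; between the two lies a gap of 1.9 kcal/mol, the methoxycarbonyl member being the lower.

From B3LYP-D3(BJ)/def2-SVP to ωB97M-V/def2-TZVP the methyl member's barrier moves by +5.6 kcal/mol and the methoxycarbonyl member's by +5.7 kcal/mol; the gap, the methoxycarbonyl member's barrier less the methyl member's, goes from -2.0 kcal/mol to -1.9 kcal/mol: a move of 0.1 kcal/mol.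

Taking the counted pairs of the class together, 781 pairs of 884 reactions, the same change of level moves a barrier by 4.8 kcal/mol in the median and a pair's gap by 0.3 kcal/mol, sizes without sign; eight of ten gaps move by 0.6 kcal/mol or less; of the 445 pairs whose gap is called at B3LYP-D3(BJ)/def2-SVP, the order is kept at ωB97M-V/def2-TZVP by 409, turned round by none and too close to call for 36; the count holds this pair too.

When a further pair of the class is taken up, the gap at ωB97M-V/def2-TZVP is estimated as the gap at B3LYP-D3(BJ)/def2-SVP, plus or minus 0.6 kcal/mol in eight cases of ten; against a gap's 0.3 kcal/mol, a barrier's own median move is 4.8 kcal/mol: twice as much or more; these numbers are on the change of level alone, not on how true either level is.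

Worked on this pair: a move of 0.1 kcal/mol, within the 0.6 kcal/mol that eight of ten keep; and the order stands: the lower barrier is the methoxycarbonyl member's at B3LYP-D3(BJ)/def2-SVP and at ωB97M-V/def2-TZVP.

How often such an estimate holds was counted on some computed cases of the class; for further cases it may hold less often.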